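`[NH:7]=[CH2:9].C/C(N)=[N:1]\[C:3]#N`

Reacting atoms first. N1 sits in the amidine: it is double-bonded to a carbon that bears a methyl group and an amino group, and single-bonded to C3, the carbon of a cyano group. C3 holds a triple bond to the cyano nitrogen, which carries no label, and that triple bond stays as drawn on both sides. The partner is a bare imine: C9 bears two hydrogens, N7 bears one, the two atoms are joined by a double bond, and neither carries any other group. The step as drawn: `[NH:7]=[CH2:9].C/C(N)=[N:1]\[C:3]#N>>C/C(N)=[N:1]/[CH2:9][NH:7][C:3]#N`. The steps of its class are taken from two public data sets and computed anew: those in which the same pattern of bonds between the same elements forms, breaks and changes in order.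

Now the bookkeeping, all of it among N1, C3, C9 and N7. Two bonds form: C9-N1 and N7-C3. One bond breaks: N1-C3. C9-N7 drops to a single bond. At the saddle point the reacting atoms form a ring of four atoms, linked N1 to C9 to N7 to C3 and back to N1. The methyl and amino groups stay where they are on the amidine carbon, and that carbon keeps its double bond to N1. Neither molecule carries a formal charge as drawn, and no hydrogen changes its atom in this step. New in the product is the chain from N1 through the methylene carbon C9 to N7, and N7 now bears the cyano group beside its hydrogen.

The geometries come from B3LYP-D3(BJ)/def2-SVP; the barriers, electronic energies in the gas phase, count from the separated molecules. At B3LYP/def2-SVP this step's barrier is 49.7 kcal/mol, at B3LYP-D3(BJ)/def2-SVP 45.2 kcal/mol: a move by -4.5 kcal/mol. For that change the class's median is -6.7 kcal/mol over 106 steps computed alike; eight of ten lie between -8.1 kcal/mol and -5.1 kcal/mol; this step lies over the upper end of that span. In eight of ten or more of these steps the class's median, added to the barrier at B3LYP/def2-SVP, gave the barrier at B3LYP-D3(BJ)/def2-SVP to within 1.6 kcal/mol: on a next step of the class computed alike allow for that much. For this step the sum did not come within the allowance: 43.0 kcal/mol, 2.2 kcal/mol from its barrier at B3LYP-D3(BJ)/def2-SVP; without the median added the miss is 4.5 kcal/mol; this step is itself among the 106 steps counted.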